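`Cl[C:1]#[N+:8][O-:7].CC[C:6]#[C:5]C`

The question is what happens to the cycloaddition of a nitrile oxide with an alkyne, at the barrier and at the transition state, when the isopropyl group on C1 is exchanged for a chlorine atom. Drawn with labels, the two reactions are `Cl[C:1]#[N+:8][O-:7].CC[C:6]#[C:5]C>>CC[c:6]1[c:1](Cl)[n:8][o:7][c:5]1C` and `CC(C)[C:1]#[N+:8][O-:7].CC[C:6]#[C:5]C>>CC[c:6]1[c:1](C(C)C)[n:8][o:7][c:5]1C`. In the chloro member a chlorine atom sits directly on C1, and in the isopropyl member an isopropyl group sits on that same carbon, with nothing else in the two reactions changed. C1 is bonded to N8 and N8 to O7, with the formal positive charge on N8 and the formal negative charge on O7. On the alkyne, C6 carries an ethyl group and C5 a methyl group. C1-C6 and O7-C5 are the two new bonds, and they close a five-membered ring. The varied group sits on an atom that gains a bond, and O7, the end of the other new bond, is joined to C1 through N8.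

What does the exchange do to the barrier? How long is each new bond at the transition state, and what charge sits on C1 and O7?

The setting, unless another is named: electronic energy, ωB97M-V/def2-TZVP//B3LYP-D3(BJ)/def2-SVP, the gas phase, with a barrier measured from the separated molecules. In the calculation, from the isopropyl member to the chloro member the barrier in electronic energy above the separated molecules at ωB97M-V/def2-TZVP//B3LYP-D3(BJ)/def2-SVP in the gas phase goes down by 4.9 kcal/mol, from 16.4 kcal/mol to 11.5 kcal/mol.

Next come the two transition states. Bond orders are Wiberg bond orders in the IAO basis and charges are IAO charges, at B3LYP-D3(BJ)/def2-SVP. The transition state is early in both members. The group stands on C1. The bond to ask about next is C1-C6. C1-C6 at the transition state of the chloro member, 2.31 Å, is longer than that bond at the transition state of the isopropyl member, 2.24 Å. At the oxygen end, O7-C5 at the transition state of the isopropyl member, 2.35 Å, is shorter than that bond at the transition state of the chloro member, 2.46 Å. Charge comes next, on the carbon that carries the group: the charge on C1 at the transition state of the chloro member, -0.07 e, is more negative than that at the transition state of the isopropyl member, 0.02 e. On the oxygen, the charge on O7 at the transition state of the chloro member, -0.31 e, is more positive than that at the transition state of the isopropyl member, -0.34 e. At the alkyne carbons, the two members are about the same in the charge on C6 and the charge on C5, all at the transition state.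

Both paths end in the substituted ring drawn at the start, and for that overall step the reaction energy in electronic energy between the separate, relaxed molecules of the two sides at ωB97M-V/def2-TZVP//B3LYP-D3(BJ)/def2-SVP in the gas phase for the isopropyl member, -82.6 kcal/mol, is higher than that for the chloro member, -95.6 kcal/mol. To see how far the effect hangs on the method, the barrier in electronic energy above the separated molecules at B3LYP-D3(BJ)/def2-SVP in the gas phase for the chloro member, 6.7 kcal/mol, is lower than that for the isopropyl member, 12.1 kcal/mol.

Does the O7-C5 distance at the transition state go along with the barrier in this pair? In this pair the lower barrier in electronic energy above the separated molecules at ωB97M-V/def2-TZVP//B3LYP-D3(BJ)/def2-SVP in the gas phase goes with the longer O7-C5 distance at the transition state.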